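Notes to self on this ring closure. Bonds to make and break in `c1coc([C:7](/[CH:8]=[CH:5]\[CH:9]=[CH2:4])=[O:2])n1>>c1coc([C:7]2=[CH:8][CH:5]=[CH:9][CH2:4][O:2]2)n1`: C4-O2 is the one to make, and none breaks outright. Everything else is a change of bond order along the chain. C7-O2 drops to a single bond, C5-C8 drops to a single bond, and C4-C9 drops to a single bond. C8-C7 rises to a double bond and C9-C5 rises to a double bond.

Reading the open form from one end: carbonyl oxygen O2, carbonyl carbon C7, then C8, C5, C9 and the terminal methylene carbon C4. That makes six atoms in a row, with three double bonds alternating with two single bonds. The middle double bond, between C8 and C5, is drawn cis, with C7 and C9 on the same side of it, so O2 and C4 can reach each other and a ring can close. The ring as drawn in the product has six atoms: O2, C7, C8, C5, C9 and C4. Counting double bonds: three in the open form, two in the ring, and the new single bond takes the place of the third. Neither structure bears a formal charge, and every hydrogen stays on its carbon. C4 carries two hydrogens on both sides of the arrow, and in the ring it stands between O2 and C9. C7 ends up bonded to O2, C8 and the oxazole ring, with its double bond now going to C8.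

Each number in a solvent rests on single points at the gas-phase geometries, in electronic energy at B3LYP-D3(BJ)/def2-SVP, and is set against the gas phase; the barrier is counted from the minimum at the reactant end of the path; up to 0.5 kcal/mol counts as about the same. The atoms that meet on this path are O2 and C4. For this ring closure the calculation gives a barrier of 17.3 kcal/mol in the gas phase. With the conductor-like model, acetonitrile raises the barrier by 0.2 kcal/mol; toluene raises it by 0.1 kcal/mol: both count as about the same as in the gas phase. With SMD, acetonitrile lowers the barrier by 0.4 kcal/mol; toluene lowers it by 0.4 kcal/mol: both count as about the same as in the gas phase. Between the conductor-like model and SMD the barrier differs most for acetonitrile: by 0.6 kcal/mol, SMD's being the lower. The oxazole ring is attached to C7 in both structures, through its carbon between oxygen and nitrogen, and its bonds stay as drawn. By charge is meant the IAO charge. The labelled atoms are the six atoms of the chain as drawn, O2 and C7 of the carbonyl group, then C8, C5, C9 and the terminal C4; at them C4-O2 forms, C4-C9, C5-C8 and C7-O2 drop to single bonds, and C9-C5 and C8-C7 rise to double bonds. Signs aside, the labelled atoms bear about as much charge at the transition state as at the reactant end of the path. In every 100 steps computed alike whose labelled atoms bear about as much charge, signs aside, at the transition state, acetonitrile in the conductor-like model lowers the barrier in 54, raises it in 13 and leaves it about the same in 33: this step belongs to the 33 with about the same barrier; in SMD acetonitrile leaves this step's barrier about the same.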